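What does this step do to the molecule, bond by bond? Let us take the groups at the reacting atoms as they stand in the drawing: `CC(C)(C)O[C:5]([O:1][CH2:4][C:3]#[CH:9])=[CH2:2]>>CC(C)(C)O[C:5](=[O:1])[CH2:2][CH:9]=[C:3]=[CH2:4]`.

As drawn, from left to right, this step is a propargyl Claisen-type [3,3]-sigmatropic rearrangement to an allene.

On the reactant side, C5 carries three partners: a tert-butoxy oxygen, O1, and the methylene end C2, which is joined to C5 by a double bond. O1 links C5 to C4, a methylene carbon bonded to C3. C3 is joined by a triple bond to C9, a terminal carbon with one hydrogen. The reactant thus has two oxygens on one alkene carbon at one end of the molecule and a terminal alkyne at the other.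

The product is a tert-butyl ester. Here C5 holds the tert-butoxy oxygen, a double bond to O1 and a single bond to C2. C2 is a methylene carbon between C5 and C9, and the allene chain runs from C9 through C3 to the methylene end C4.

The new bond is C2-C9, and O1-C4 is lost. C5-O1 rises to a double bond, and so does C4-C3. C2-C5 drops to a single bond. C3-C9, a triple bond in the reactant, is a double bond in the product.

One set of geometries, optimised at B3LYP-D3(BJ)/def2-SVP, serves both levels; a reaction energy is the difference between the reactant and the product, each at its lowest located minimum; electronic energies in the gas phase are used throughout. From B3LYP/def2-SVP to B3LYP-D3(BJ)/def2-SVP this step's reaction energy goes from -43.8 kcal/mol to -43.1 kcal/mol: a shift of +0.7 kcal/mol. Within the class, over 197 counted steps, shifts run from -3.2 kcal/mol to -0.1 kcal/mol in eight cases of ten, with a median of -1.7 kcal/mol; among those counted, this step lies over that span. Given a further step of the class, the reaction energy at B3LYP-D3(BJ)/def2-SVP is estimated as the one at B3LYP/def2-SVP less 1.7 kcal/mol; the margin is 1.6 kcal/mol (how far the span above reaches from its median); the margin is on the shift between the two levels alone, not on how accurate either level is. On this step: -43.8 kcal/mol less 1.7 kcal/mol gives -45.5 kcal/mol, against -43.1 kcal/mol at B3LYP-D3(BJ)/def2-SVP; the difference, 2.4 kcal/mol, is outside the margin.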